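The bonds to be made and broken carry their atom labels in the reaction as drawn: `[H]/N=[CH:2]\[NH:3]CO.C=[CH2:5]>>OC[NH2:3].[H]/N=[CH:2]\[CH:5]=C`. A carbon-carbon bond forms, a hydrogen-nitrogen bond forms, a carbon-hydrogen bond breaks and a carbon-nitrogen bond breaks: this step and the other members of its class, steps that start from two molecules, taken from a public data set and computed anew, share this pattern of bonds. Membership goes by the changing bonds and by which of them share an atom, not by what else the molecules bear; the largest member has 10 non-hydrogen atoms.

Two molecules enter the step. One is `[H]/N=[CH:2]\[NH:3]CO`, an amidine. Its carbon C2 bears one hydrogen, a double bond to a nitrogen that carries a hydrogen of its own, and a single bond to N3. N3 carries one hydrogen and a hydroxymethyl group, whose oxygen bears a hydrogen. The other molecule is `C=[CH2:5]`, ethene, in which C5 bears H5, one further hydrogen and a double bond to a methylene end. Two bonds form and two break. H5 passes from carbon to nitrogen: H5-C5 breaks and N3-H5 forms. C2 exchanges one neighbour for another: N3-C2 breaks and C2-C5 forms. At the saddle point, C2, N3, H5 and C5 form a ring of four atoms. The products are `[NH2:3]CO`, in which N3 now bears the former H5, a second hydrogen and the carbon of the hydroxymethyl group, and `[H]/N=[CH:2]\[CH:5]=C`, in which the new C2-C5 bond links the amidine carbon to the former ethene carbon, and C5 now bears one hydrogen, C2 and its double bond to the methylene end.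

In this class two molecules meet at the saddle point; level, geometries and harmonic frequencies: B3LYP-D3(BJ)/def2-SVP; ideal gases, 298.15 K, 1 atm each; barriers count from the separated molecules. From electronic to Gibbs free energy a barrier adds three changes: zero-point energy, thermal enthalpy, and entropy times minus the temperature. +8.5 kcal/mol: that is the correction of this step, whose barrier is 78.6 kcal/mol in electronic energy and 87.1 kcal/mol in free energy. +11.2 kcal/mol is the entropy term by itself: where two molecules moved and turned freely, one unit does so at the saddle point, and the rest has become vibration. 130 of this class's steps give a median correction of +9.7 kcal/mol; their middle four fifths span +8.3 kcal/mol to +11.2 kcal/mol; the step told here lies inside that range. For a further step of the class: its electronic barrier plus 9.7 kcal/mol, margin 1.5 kcal/mol: enough in at least four of five counted steps. This step's own sum, 88.3 kcal/mol, misses the computed 87.1 kcal/mol by 1.2 kcal/mol: inside the margin.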